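`O=[N+]([O-])/[CH:1]=[CH:8]/[CH:2]=[CH2:4].Fc1cc(F)cc(C[CH:7]=[O:9])c1`

Question: how far does the barrier of the step below differ from one level of theory to another when the optimised structures are kept?

The nitro group sits on C1, at one end of a chain of four carbons, C1, C8, C2 and C4; C4 is a bare methylene end. In the other molecule, C7 is the aldehyde carbon, doubly bonded to O9, and it bears a methylene group that leads to a benzene ring with two fluorine atoms. The reaction as drawn is `O=[N+]([O-])/[CH:1]=[CH:8]/[CH:2]=[CH2:4].Fc1cc(F)cc(C[CH:7]=[O:9])c1>>O=[N+]([O-])[C@H:1]1[CH:8]=[CH:2][CH2:4][C@H:7](Cc2cc(F)cc(F)c2)[O:9]1`. The step drawn here, read from left to right, is a hetero-Diels-Alder reaction of a diene with a heterodienophile.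

Reading both sides, C4-C7 forms and C1-O9 forms. C7-O9 drops to a single bond, C8-C1 drops to a single bond and C4-C2 drops to a single bond, while C2-C8 rises to a double bond. The drawn product holds a ring of six atoms: O9, C1, C8, C2, C4 and C7. The transition state is exo, and at the saddle point the reacting atoms form a ring of six atoms.

The saddle point and the minima on both sides were optimised at B3LYP-D3(BJ)/def2-SVP; every other level is a single point on those structures. What does going to each other level do to the barrier? How high is the barrier at each one? Unless something else is named, barriers are counted from the separated molecules and given in electronic energy, in the gas phase, at B3LYP-D3(BJ)/def2-SVP.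

First come the two levels that change the basis set alone. Set against B3LYP-D3(BJ)/def2-SVP, B3LYP-D3(BJ)/6-31G(d)//B3LYP-D3(BJ)/def2-SVP moves the barrier, counted from the separated molecules, by 0.7 kcal/mol: the two values count as about the same; both barriers are in electronic energy in the gas phase. Set against B3LYP-D3(BJ)/def2-SVP, B3LYP-D3(BJ)/def2-TZVP//B3LYP-D3(BJ)/def2-SVP raises the barrier, counted from the separated molecules, by 5.2 kcal/mol; both barriers are in electronic energy in the gas phase. Next comes the level that changes functional and basis set at once. Set against B3LYP-D3(BJ)/def2-SVP, M06-2X/6-311+G(d,p)//B3LYP-D3(BJ)/def2-SVP raises the barrier, counted from the separated molecules, by 4.2 kcal/mol; both barriers are in electronic energy in the gas phase.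

Now the barriers themselves, in the same order of levels. Keeping the structures of the saddle point and of the minima on both sides as B3LYP-D3(BJ)/def2-SVP gave them, the barrier in electronic energy above the separated molecules in the gas phase is 20.4 kcal/mol at B3LYP-D3(BJ)/def2-SVP, 19.7 kcal/mol at B3LYP-D3(BJ)/6-31G(d), 25.6 kcal/mol at B3LYP-D3(BJ)/def2-TZVP and 24.6 kcal/mol at M06-2X/6-311+G(d,p).

With both new bonds in place and the product ring closed, what energy does the whole step carry at each level? The step starts from a reaction energy that comes to -32.4 kcal/mol between the separate, relaxed molecules of the two sides, in electronic energy at B3LYP-D3(BJ)/def2-SVP in the gas phase. With the basis set changed, the calculation arrives at a reaction energy that comes to -31.5 kcal/mol between the separate, relaxed molecules of the two sides, in electronic energy at B3LYP-D3(BJ)/6-31G(d)//B3LYP-D3(BJ)/def2-SVP in the gas phase. The other change of basis set brings a reaction energy that comes to -24.3 kcal/mol between the separate, relaxed molecules of the two sides, in electronic energy at B3LYP-D3(BJ)/def2-TZVP//B3LYP-D3(BJ)/def2-SVP in the gas phase. With functional and basis set both changed, the value is a reaction energy that comes to -34.8 kcal/mol between the separate, relaxed molecules of the two sides, in electronic energy at M06-2X/6-311+G(d,p)//B3LYP-D3(BJ)/def2-SVP in the gas phase.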